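`c1cc(-c2ccoc2)[n:4][c:6]([N:1]=[N+:5]=[N-:7])c1>>c1cc(-c2ccoc2)[n:4]2[n:7][n:5][n:1][c:6]2c1`

`CC(=O)c1ccc[c:6]([N:1]=[N+:5]=[N-:7])[n:4]1>>CC(=O)c1ccc[c:6]2[n:1][n:5][n:7][n:4]12`

As drawn, from left to right, either reaction is an azide-tetrazole ring closure.

Same in both: a six-membered pyridine ring with ring nitrogen N4, and an azide chain on the neighbouring ring carbon C6. The chain runs N1, N5, N7, with N1 bonded to C6 and N7 as the free end. The labels mean the same atoms in the 3-furyl member and the acetyl member. One new bond in either reaction: N7 joins the ring nitrogen, so N4-N7 forms. As drawn, no bond breaks. C6-N1 stays in place and the three azide nitrogens stay linked, so the new ring runs N4, N7, N5, N1, C6: five atoms, four of them nitrogen.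

The changed group stands on the other ring carbon bonded to N4. In the 3-furyl member that carbon carries a furan ring, a five-membered ring with one oxygen, attached through its third ring position. In the acetyl member it carries the acetyl group, attached through the carbonyl carbon. Either group therefore sits next to N4, an atom that gains a bond, and is itself outside the reacting atoms. Each product is a tetrazole ring fused to the pyridine ring along the N4-C6 bond, with the changed group still on its carbon.

No structure is optimised anew in the solvent model: the geometries are the gas-phase ones; which barrier is the lower is said only for gaps over 1.0 kcal/mol; either member's barrier starts from the reactant at its lowest located minimum; the barriers are given in electronic energy, all of them at B3LYP-D3(BJ)/def2-SVP.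

The 3-furyl member comes to a barrier of 19.6 kcal/mol in the gas phase, the acetyl member to one of 21.3 kcal/mol; the gap is 1.7 kcal/mol, and the lower barrier is the 3-furyl member's.

In a conductor-like polarizable continuum model of acetonitrile the barrier is 18.7 kcal/mol for the 3-furyl member and 20.2 kcal/mol for the acetyl member: the 3-furyl member has the lower barrier, by 1.5 kcal/mol.

Set against the gas phase, the conductor-like model of acetonitrile moves the 3-furyl member's barrier by -0.9 kcal/mol and the acetyl member's by -1.1 kcal/mol: the gap (the acetyl member's barrier less the 3-furyl member's) goes from +1.7 kcal/mol to +1.5 kcal/mol and so moves by 0.2 kcal/mol.

For the 442 pairs counted in this class, which 386 reactions make up, barriers move by 1.0 kcal/mol in the median, gaps by 0.3 kcal/mol, each taken without its sign; in eight of ten pairs the gap moves by 0.5 kcal/mol at most; counted over the 85 pairs whose gap is called in the gas phase: the same order in the conductor-like model of acetonitrile in 62, the other order in none, too close to call in 23; this pair is among those counted.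

For a further pair of this class, the gap in the gas phase stands for the gap in the conductor-like model of acetonitrile, give or take 0.5 kcal/mol in eight cases of ten; the barriers themselves move at least twice as far: 1.0 kcal/mol in the median against 0.3 kcal/mol; these numbers are on the change of medium alone, not on how true the continuum model is.

With 0.2 kcal/mol, the move of this pair's gap lies within the allowance of 0.5 kcal/mol; and the order stands: the lower barrier is the 3-furyl member's in the gas phase and in the conductor-like model of acetonitrile.

How often such an estimate holds was counted on some computed cases of the class; for further cases it may hold less often.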